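`COc1ccc([C:1]2=[CH:3][CH:5]=[CH:8][C@@H:7]2[SiH3:2])cc1`

A: The five-membered ring carries its two substituents on neighbouring carbons. C1 bears the para-methoxyphenyl group, and C7, the one saturated ring carbon, bears the silyl group and a hydrogen.

B: And the rest of the ring?

A: C3, C5 and C8 each bear one hydrogen. C1 is double-bonded to C3 and C5 to C8, so the ring is a diene closed by C7, and the aryl group stands on one end of that diene.

B: Write the step out.

A: As drawn, the step is `COc1ccc([C:1]2=[CH:3][CH:5]=[CH:8][C@@H:7]2[SiH3:2])cc1>>COc1ccc([C@@:1]2([SiH3:2])[CH:3]=[CH:5][CH:8]=[CH:7]2)cc1`.

B: So the silyl group leaves C7 and ends on C1, its neighbour in the ring. What happens to the hydrogen on C7?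

A: It stays on C7. The para-methoxyphenyl group stays on C1 and its ring takes part in no bond change. C1 now holds four single bonds, to the aryl group, the silyl group, C3 and C7.

B: Then C1 can no longer keep its double bond. Where do the double bonds go?

A: C1-C3 drops to a single bond. C7 has lost silicon, and C7-C8 rises to a double bond. C5-C8 drops to a single bond, and C3-C5 rises to a double bond.

B: So the product ring is again a diene closed by one saturated carbon, and that carbon is now C1?

A: Yes, and the ring stays five-membered, with the same atoms in the same sequence. One bond to silicon forms and one breaks, and the reactant and the product are isomers.

B: How high is the barrier to that shift?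

A: Energies are electronic, at B3LYP-D3(BJ)/def2-SVP; the barrier is counted from the minimum at the reactant end of the path; each number in a solvent rests on single points at the gas-phase geometries and is set against the gas phase; 0.5 kcal/mol or less counts as about the same. The silyl shift from C7 to C1 comes out of the calculation with a barrier of 17.1 kcal/mol in the gas phase.

B: For acetonitrile, the conductor-like model raises the barrier by 0.1 kcal/mol; SMD raises it by 0.2 kcal/mol: both count as about the same as in the gas phase. The silicon keeps its three hydrogens on both sides of the arrow.

A: For toluene, the conductor-like model leaves the barrier unchanged to the tenth of a kcal/mol; SMD raises it by 0.2 kcal/mol: both count as about the same as in the gas phase.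

B: Acetonitrile and toluene leave the barrier about where the other does, 0.1 kcal/mol apart, both in the conductor-like model.

A: By charge is meant the IAO charge. The labelled atoms are the silicon Si2 and the ring carbons C1, C3, C5, C7 and C8: Si2-C1 forms, Si2-C7 breaks, C7-C8 and C3-C5 rise to double bonds, and C1-C3 and C5-C8 drop to single bonds.

B: Signs aside, the labelled atoms bear about as much charge at the transition state as at the reactant end of the path.

A: Of every 100 steps computed alike whose labelled atoms bear about as much charge, signs aside, at the transition state, acetonitrile in the conductor-like model lowers the barrier in 46, leaves it about the same in 36 and raises it in 18: this step is one of the 36 with about the same barrier; in SMD acetonitrile leaves this step's barrier about the same.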